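Begin at the reactant end of the path, before any bond has started to change. Two separate molecules stand there, and the whole change is drawn as `Fc1ccc([C:4]#[N+:9][O-:1])cc1.CS[C:6]#[C:3]C>>CS[c:6]1[c:4](-c2ccc(F)cc2)[n:9][o:1][c:3]1C`. The step drawn here, read from left to right, is a 1,3-dipolar cycloaddition of a nitrile oxide to an alkyne.

Which molecule supplies the three-atom unit? It is the nitrile oxide `Fc1ccc([C:4]#[N+:9][O-:1])cc1`. Its reacting chain runs C4, N9, O1. C4 is joined to N9 by a triple bond, N9 carries the formal positive charge, and O1, bonded to N9 by a single bond, carries the formal negative charge.

What stands on that chain? C4 bears a benzene ring, attached through one ring carbon, with a fluorine atom on the ring carbon para to that attachment. N9 and O1 bear no further group.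

What does the other partner bring? It is the alkyne `CS[C:6]#[C:3]C`, with C6 and C3 joined by a triple bond. Its two ends are different. C6 bears a sulfur atom, and that sulfur carries a methyl group. C3 bears a methyl group directly.

Which new bonds are needed? Two bonds form. C4-C6 joins the aryl-bearing carbon of the nitrile oxide to the sulfur-bearing carbon of the alkyne. O1-C3 joins the oxygen to the methyl-bearing carbon of the alkyne. No bond is drawn as breaking.

What becomes of the bonds already present? C4-N9 is a triple bond as drawn in the reactant and a ring bond as drawn in the product, and C6-C3 likewise. N9-O1 stands in both drawings.

What does the product look like? It is the isoxazole `CS[c:6]1[c:4](-c2ccc(F)cc2)[n:9][o:1][c:3]1C`, a ring of five atoms in the sequence O1, N9, C4, C6, C3, and C3 is bonded to O1 to close it. The fluorophenyl ring stands on C4, the sulfur with its methyl group on C6, and the methyl group on C3.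

What lies between these two ends? At the saddle point the reacting atoms form a ring of five atoms: C4, C6, C3, O1 and N9.

How far along the path does that saddle point lie, and where does this step stand among its like?

At B3LYP-D3(BJ)/def2-SVP in the gas phase: electronic energies, counted from the complex of the two partners; a bond's progress is the share made of its change in Wiberg bond order between the path's two ends. The step has a barrier of 18.2 kcal/mol and a reaction energy of -73.6 kcal/mol. The saddle point in numbers: C4-C6 2.28 Å (bond order 0.24) and O1-C3 2.28 Å (bond order 0.20). On the mean the two forming bonds have come 19% of their way at the saddle point; the 120 steps of its class computed alike show a median of 18%, eight of ten between 16% and 20%: this step lies at the upper edge of that span, within a point of its end. Up to a reaction energy of -76.2 kcal/mol, their median, these steps make up the more downhill half, with saddle points at a median of 17%; the other half at 19%: in this class the bonds have come less far at the saddle points of the more downhill steps; this step is of the less downhill half. Three classes, computed alike and ordered by their median reaction energies, each with that median and, behind it, the median of how far the bonds have come at its saddle points: this step's own class, 120 steps: -76.2 kcal/mol, 18%; 43 steps of the kind a [2,3]-sigmatropic rearrangement of an allylic sulfoxide or selenoxide (the Mislow-Evans type): -10.6 kcal/mol, 45%; 51 steps of the kind a ring opening of an aziridine to an azomethine ylide: -1.2 kcal/mol, 58%. On a next step of this step's class allow for 2 points to either side of the class's median: eight of ten or more of its steps lie within that; less far the more downhill that next step is. At the more reliable ωB97M-V/def2-TZVP the median reaction energy for the [2,3]-sigmatropic rearrangement of an allylic sulfoxide or selenoxide would be about -2 kcal/mol in place of -10.6 kcal/mol. At ωB97M-V/def2-TZVP the median reaction energy for the ring opening of an aziridine to an azomethine ylide would be about +7 kcal/mol in place of -1.2 kcal/mol, so over half of the steps counted for it are uphill, not downhill. In solution an allylic sulfoxide is as a rule more stable than its sulfenate, so that rearrangement usually runs slightly uphill.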